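In `FC(F)(F)[C@H:3]([CH:5]=[CH2:9])[O:8][C:1](C(Cl)(Cl)Cl)=[NH:6]>>FC(F)(F)/[CH:3]=[CH:5]/[CH2:9][NH:6][C:1](C(Cl)(Cl)Cl)=[O:8]`, a trifluoromethyl group sits on C3, which also carries one hydrogen and O8 and is a stereocentre as drawn. Next to it stands C5, joined by a double bond to the terminal methylene carbon C9. On the far side of O8 lies C1, which bears a trichloromethyl group and a double bond to N6, and N6 carries one hydrogen. The step drawn here, read from left to right, is a [3,3]-sigmatropic rearrangement of an allylic imidate to an amide (the Overman type). The starting molecule is the allylic imidate `[CH2:9]=[CH:5][C@H:3]([O:8][C:1](=[NH:6])C(Cl)(Cl)Cl)C(F)(F)F`, and the product is the amide `[O:8]=[C:1]([NH:6][CH2:9]/[CH:5]=[CH:3]/C(F)(F)F)C(Cl)(Cl)Cl`, an isomer of it. The new bond N6-C9 forms, joining the nitrogen to the methylene end, and O8-C3 breaks. C1-O8 rises to a double bond and N6-C1 drops to a single bond. C5-C9 drops to a single bond and C3-C5 rises to a double bond. What is new in the product is a carbonyl group at C1, a nitrogen on C9, and a trans double bond at C3, which is no longer a stereocentre. At the saddle point, the reacting atoms form a ring of six atoms in a chair. Both barriers count from the reactant at its lowest located minimum, at B3LYP-D3(BJ)/def2-SVP in the gas phase, with geometries and harmonic frequencies of that level; in this class one molecule passes through the saddle point. No vibration is ever at rest; what all of them keep at absolute zero is the zero-point energy, and its change enters the barrier. This step's barrier is 31.4 kcal/mol in electronic energy and 30.5 kcal/mol with zero-point energy: a correction of -0.9 kcal/mol. In the 226 steps counted for this class the median correction is -1.2 kcal/mol, four in five from -1.7 kcal/mol to -0.9 kcal/mol; this step's correction lies at the upper end of that range. On a further step of the class take 1.2 kcal/mol off the electronic barrier and keep a margin of 0.5 kcal/mol: that held in at least four of five counted steps. Tried on this step: 31.4 kcal/mol with 1.2 kcal/mol taken off comes to 30.2 kcal/mol; the calculation gives 30.5 kcal/mol: 0.3 kcal/mol off, inside the margin.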